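Bonds to make and bonds to break, in the reaction as drawn, `[BH3-:3][NH3+:4].C/[N:1]=[CH:6]/c1ccccc1Cl>>[BH2:3][NH2:4].C[NH:1][CH2:6]c1ccccc1Cl`: H4-N1 and H3-C6 form, H4-N4 and B3-H3 break. As drawn, from left to right, this step is a transfer of two hydrogens from an amine borane to an imine.

On the left stands the amine borane, `[BH3-:3][NH3+:4]`. Boron B3 and nitrogen N4 are bonded to each other; B3 carries a formal negative charge and N4 a formal positive one. B3 bears three hydrogens, H3 among them. N4 also bears three, H4 among them. Note the crossing of roles: the hydrogen on nitrogen ends on nitrogen, and the hydrogen on boron ends on carbon.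

Its partner is the imine, `C/[N:1]=[CH:6]/c1ccccc1Cl`. N1 carries a methyl group and is doubly bonded to C6. C6 bears one hydrogen and a benzene ring, drawn trans to the methyl group across the double bond. That ring has a chlorine on the carbon next to the one joined to C6, and neither the chlorine nor the ring appears in the list of bonds that change.

On the right, C6-N1 drops to a single bond. N1 now bears the former H4, the methyl group and C6, and C6 now bears the former H3, its original hydrogen and the ring. This product, `CNCc1ccccc1Cl`, is a secondary amine. The other product, `[BH2:3][NH2:4]`, is drawn as a neutral molecule, with two hydrogens on B3 and two on N4.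

The geometries come from B3LYP-D3(BJ)/def2-SVP; the barriers, electronic energies in the gas phase, count from the separated molecules. This step's barrier reads 5.8 kcal/mol at B3LYP-D3(BJ)/def2-SVP and 12.8 kcal/mol at ωB97M-V/def2-TZVP, a move by +7.0 kcal/mol. Among the 44 steps of its class computed alike the median move is +7.1 kcal/mol; between +6.5 kcal/mol and +8.5 kcal/mol lie eight of ten: this step lies inside that span. In eight of ten or more of these steps the class's median, added to the barrier at B3LYP-D3(BJ)/def2-SVP, gave the barrier at ωB97M-V/def2-TZVP to within 1.4 kcal/mol: on a next step of the class computed alike allow for that much. This step's own sum, 12.9 kcal/mol, misses its barrier at ωB97M-V/def2-TZVP by 0.1 kcal/mol: within the allowance.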